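The isopropyl member is drawn as `CC(C)/[C:2](=[CH:6]/[C:1](C)=[O:7])[CH3:8]>>CC(C)[C:2](/[CH:6]=[C:1](/C)[OH:7])=[CH2:8]`, and the 4-(trifluoromethyl)phenyl member as `C[C:1](=[O:7])/[CH:6]=[C:2](/c1ccc(C(F)(F)F)cc1)[CH3:8]>>C/[C:1]([OH:7])=[CH:6]/[C:2](c1ccc(C(F)(F)F)cc1)=[CH2:8]`.

Each of the two reactions drawn here, read from left to right, is a [1,5] sigmatropic shift of hydrogen from a methyl group, cis to the carbonyl group, to the oxygen of an enone or enal, giving a dienol.

Both reactants share one reacting frame. Each is an enone in which the carbonyl carbon C1 carries O7 and a methyl group and is joined to C6, a carbon with one hydrogen. C6 is double-bonded to C2, and C2 holds the methyl carbon C8, one of whose hydrogens is H8. The atoms C8, C2, C6, C1 and O7 thus form an open chain with H8 on one end. In both reactions the H8-O7 bond forms and the H8-C8 bond breaks in the same step. Along the chain, C8-C2 rises to a double bond, C2-C6 drops to a single bond, C6-C1 rises to a double bond and C1-O7 drops to a single bond. The one group that is changed stands on C2. The isopropyl member has an isopropyl group there, attached through its central carbon; the 4-(trifluoromethyl)phenyl member has a benzene ring there, with the trifluoromethyl group at the para position of that ring. C2 neither gains nor loses a bond as drawn, and it is directly bonded to C8, the atom that loses H8. The varied group therefore sits next to an atom that loses a bond. Each product is a dienol: O7 bears the former H8 as a hydroxyl group on C1, and C8 is a methylene end on C2, which still carries the varied group.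

The barriers are told in electronic energy, all of them at B3LYP-D3(BJ)/def2-SVP; each structure is the one optimised in the gas phase, and the solvent model is laid on it by a single point; the two barriers have one kind of zero: the reactant at its lowest located minimum; gaps of 1.0 kcal/mol or less are left uncalled.

The isopropyl member comes to a barrier of 27.4 kcal/mol in the gas phase, the 4-(trifluoromethyl)phenyl member to one of 26.3 kcal/mol; between the two lies a gap of 1.1 kcal/mol, the 4-(trifluoromethyl)phenyl member being the lower.

In a conductor-like polarizable continuum model of acetonitrile one finds a barrier of 28.6 kcal/mol for the isopropyl member and of 27.8 kcal/mol for the 4-(trifluoromethyl)phenyl member, a gap of 0.8 kcal/mol: too close to call.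

Between the gas phase and the conductor-like model of acetonitrile the two barriers move by +1.2 kcal/mol (the isopropyl member) and +1.5 kcal/mol (the 4-(trifluoromethyl)phenyl member); the gap, the 4-(trifluoromethyl)phenyl member's barrier less the isopropyl member's, goes from -1.1 kcal/mol to -0.8 kcal/mol: a move of 0.3 kcal/mol.

With 75 pairs of 67 reactions of this class counted, a single barrier moves by a median of 1.1 kcal/mol, the gap of a pair by a median of 0.1 kcal/mol, signs left aside; eight of ten gaps keep within 0.3 kcal/mol; where the gap is called in the gas phase, in 28 pairs, the order holds in the conductor-like model of acetonitrile in 23, turns in none and is too close to call in 5; this pair is one of those counted.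

When a further pair of the class is taken up, the gap in the conductor-like model of acetonitrile is estimated as the gap in the gas phase, plus or minus 0.3 kcal/mol in eight cases of ten; the barriers themselves move at least twice as far: 1.1 kcal/mol in the median against 0.1 kcal/mol; these numbers are on the change of medium alone, not on how true the continuum model is.

Worked on this pair: a move of 0.3 kcal/mol, within the 0.3 kcal/mol that eight of ten keep; the 4-(trifluoromethyl)phenyl member has the lower barrier in the gas phase; in the conductor-like model of acetonitrile the two are too close to call.

How often such an estimate holds was counted on some computed cases of the class; for further cases it may hold less often.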